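`CC(C)(C)/[CH:3]=[N+:8](/C)[O-:5].O=[N+]([O-])[CH:9]=[CH2:1]`

The ring where the bonds change runs through C3, N8, O5, C9 and C1, in `CC(C)(C)/[CH:3]=[N+:8](/C)[O-:5].O=[N+]([O-])[CH:9]=[CH2:1]>>CC(C)(C)[C@@H:3]1[N:8](C)[O:5][C@@H:9]([N+](=O)[O-])[CH2:1]1`. The step drawn here, read from left to right, is a 1,3-dipolar cycloaddition of a nitrone to an alkene. Reading the structures: C3 carries the tert-butyl group, N8 carries the methyl group and the formal plus charge, and O5 carries the formal minus charge. On the other partner, C9 bears the nitro group and C1 is the methylene end. C3-C1 and O5-C9 are the new bonds, while C3-N8 drops to a single bond and C1-C9 drops to a single bond. At the saddle point the five reacting atoms form a ring, and this saddle point is endo.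

The saddle point and the minima on both sides were optimised at B3LYP-D3(BJ)/def2-SVP in the gas phase. Every other level here is a single point on those structures. Open for me: how high is the barrier at each level, what is the reaction energy at each, and how far does each barrier sit from the one at the level of the optimisation?

Energies are given in electronic energy at B3LYP-D3(BJ)/def2-SVP in the gas phase and a barrier is counted from the separated molecules, unless something else is named. The calculation arrives at a barrier of 3.5 kcal/mol above the separated molecules, in electronic energy at B3LYP-D3(BJ)/def2-SVP in the gas phase. With the basis set held, one other level puts the step at a barrier of 12.9 kcal/mol above the separated molecules, in electronic energy at B3LYP/def2-SVP//B3LYP-D3(BJ)/def2-SVP in the gas phase. A second level on that basis set comes out with a barrier of 2.1 kcal/mol above the separated molecules, in electronic energy at PBE0-D3(BJ)/def2-SVP//B3LYP-D3(BJ)/def2-SVP in the gas phase. With the basis set changed, the computed step has a barrier of 3.4 kcal/mol above the separated molecules, in electronic energy at B3LYP-D3(BJ)/6-31G(d)//B3LYP-D3(BJ)/def2-SVP in the gas phase.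

Now the far end of the path, the relaxed product against the separated molecules. The level of the optimisation has a -34.0 kcal/mol reaction energy between the separate, relaxed molecules of the two sides, in electronic energy at B3LYP-D3(BJ)/def2-SVP in the gas phase. With the basis set held, one level yields a -25.6 kcal/mol reaction energy between the separate, relaxed molecules of the two sides, in electronic energy at B3LYP/def2-SVP//B3LYP-D3(BJ)/def2-SVP in the gas phase. The second level on that basis set yields a -41.2 kcal/mol reaction energy between the separate, relaxed molecules of the two sides, in electronic energy at PBE0-D3(BJ)/def2-SVP//B3LYP-D3(BJ)/def2-SVP in the gas phase. With the basis set changed, the result is a -35.1 kcal/mol reaction energy between the separate, relaxed molecules of the two sides, in electronic energy at B3LYP-D3(BJ)/6-31G(d)//B3LYP-D3(BJ)/def2-SVP in the gas phase.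

Next, each barrier against the level of the optimisation, in the same order. With the basis set held, from B3LYP-D3(BJ)/def2-SVP to B3LYP/def2-SVP//B3LYP-D3(BJ)/def2-SVP the barrier, counted from the separated molecules, rises by 9.4 kcal/mol; both barriers are in electronic energy in the gas phase. For the second level on that basis set, from B3LYP-D3(BJ)/def2-SVP to PBE0-D3(BJ)/def2-SVP//B3LYP-D3(BJ)/def2-SVP the barrier, counted from the separated molecules, falls by 1.4 kcal/mol; both barriers are in electronic energy in the gas phase. With the basis set changed, from B3LYP-D3(BJ)/def2-SVP to B3LYP-D3(BJ)/6-31G(d)//B3LYP-D3(BJ)/def2-SVP the barrier, counted from the separated molecules, moves by 0.1 kcal/mol: the two values count as about the same; both barriers are in electronic energy in the gas phase.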